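Let us walk through this one together, and you can keep your eye on the drawing. Start with what sits on the reacting atoms: `C[C@H](C(F)F)[c:5]1[n:7][s:6][c:9](=O)[o:1]1>>C[C@H](C(F)F)[C:5]#[N+:7][S-:6].O=[C:9]=[O:1]`. C5 carries the side chain, a stereocentre bearing a hydrogen, a methyl group and a difluoromethyl group. C9 carries the carbonyl oxygen and is bonded to S6 and O1. N7 is bonded to C5 and to S6.

What kind of ring is that? An oxathiazolone: five ring atoms, in turn a carbon, a nitrogen, a sulfur, a carbon and an oxygen.

Now read across the arrow. What leaves? Carbon dioxide, built from C9, O1 and the carbonyl oxygen. What stays on the side chain? C5, N7 and S6, now an open chain of three atoms, a nitrile sulfide.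

How many bonds have to go? Two: C5-O1 breaks and S6-C9 breaks. Cut those two and the ring comes apart into a piece of three ring atoms and a piece of two ring atoms. And what happens to the ring bonds that remain? C5-N7 rises to a triple bond, and C9-O1 rises to a double bond. The nitrogen-sulfur bond stays in place as drawn. The ring is drawn with no formal charges, whereas the open chain is drawn with a formal positive charge on N7 and a formal negative charge on S6. One molecule goes in, two come out, and no bond forms between atoms that were apart.

How high is the pass for this ring opening?

Energies are electronic, at B3LYP-D3(BJ)/def2-SVP; the barrier is counted from the minimum at the reactant end of the path; each number in a solvent rests on single points at the gas-phase geometries and is set against the gas phase; 0.5 kcal/mol or less counts as about the same.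

The calculation finds a barrier of 33.0 kcal/mol in the gas phase for this loss of carbon dioxide.

The side chain on C5 keeps all of its bonds through this step.

For acetonitrile, the conductor-like model lowers the barrier by 1.2 kcal/mol; SMD lowers it by 1.7 kcal/mol.

The stereocentre next to C5 is drawn alike on both sides of the arrow.

For toluene, the conductor-like model lowers the barrier by 0.6 kcal/mol; SMD lowers it by 0.9 kcal/mol.

In the conductor-like model the barrier comes out 0.6 kcal/mol lower in acetonitrile than in toluene.

By charge is meant the IAO charge.

The labelled atoms are the ring atoms as drawn, C5, N7, S6, C9 and O1: C5-O1 and S6-C9 break, C5-N7 rises to a triple bond and C9-O1 rises to a double bond.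

Signs aside, the labelled atoms bear 0.19 e less charge at the transition state than at the reactant end of the path.

Of every 100 steps computed alike whose labelled atoms bear over 0.10 e less charge, signs aside, at the transition state, acetonitrile in the conductor-like model lowers the barrier in 31, leaves it about the same in 36 and raises it in 33: this step is one of the 31 with the lower barrier; in SMD acetonitrile lowers this step's barrier. B3LYP-D3(BJ)/def2-SVP puts this step's gas-phase barrier too low: on the same geometries ωB97M-V/def2-TZVP gives 40.0 kcal/mol.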